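`[OH+]=[C:1]([CH:3]=[CH2:5])[C:6](Oc1ccccc1)=[CH2:2]`

One new bond has to be made: C5-C2 forms, joining the two methylene ends of the cation `[CH2:5]=[CH:3][C:1](=[OH+])[C:6](=[CH2:2])Oc1ccccc1`. No bond breaks. C5-C3 drops to a single bond, and C6-C2 and the bond from C1 to oxygen drop to single bonds as well, while C1-C6 rises to a double bond. In the reactant the carbons run as an open chain, C2, C6, C1, C3, C5, with a double bond at each end and the protonated carbonyl group at C1 in the middle. The formal positive charge stands on the oxygen of that group, and the phenoxy group sits on C6. Linking the two ends of the chain closes a ring. The product `O[C:1]1=[C:6](Oc2ccccc2)[CH2:2][CH2:5][CH+:3]1` contains a five-membered carbocycle, with a hydroxyl group on C1, the phenoxy group still on C6, and the formal positive charge now on C3.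

One saddle point lies between these two structures, and it can be quoted as several numbers, all correct. How high is it in bare electronic energy? How far does that figure move once vibrational terms enter? And how far does it move when the same geometries are taken to other levels?

Throughout, barriers are counted from the reactant at its lowest located minimum; unless something else is named they are given in electronic energy, in the gas phase, at ωB97M-V/def2-TZVP//B3LYP-D3(BJ)/def2-SVP. The ring closure has a barrier of 12.5 kcal/mol in electronic energy above the reactant at its lowest located minimum at ωB97M-V/def2-TZVP//B3LYP-D3(BJ)/def2-SVP in the gas phase.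

Zero-point energy is the vibrational energy that a molecule retains even in its lowest vibrational state. With that term included, the step has a barrier of 12.1 kcal/mol in electronic energy with zero-point energy above the reactant at its lowest located minimum at ωB97M-V/def2-TZVP//B3LYP-D3(BJ)/def2-SVP in the gas phase. As a shift, going from electronic energy to electronic energy with zero-point energy at B3LYP-D3(BJ)/def2-SVP in the gas phase moves the barrier, counted from the reactant at its lowest located minimum, by 0.3 kcal/mol, which counts as about the same.

Enthalpy comes next, with a barrier of 11.5 kcal/mol in enthalpy above the reactant at its lowest located minimum at ωB97M-V/def2-TZVP//B3LYP-D3(BJ)/def2-SVP in the gas phase. As a shift, going from electronic energy to enthalpy at B3LYP-D3(BJ)/def2-SVP in the gas phase moves the barrier, counted from the reactant at its lowest located minimum, by 1.0 kcal/mol, which counts as about the same.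

The harmonic treatment of the vibrations leads to a barrier of 13.2 kcal/mol in free energy (harmonic, 1 atm) above the reactant at its lowest located minimum at ωB97M-V/def2-TZVP//B3LYP-D3(BJ)/def2-SVP in the gas phase. For this kind of energy, going from electronic energy to free energy (harmonic, 1 atm) at B3LYP-D3(BJ)/def2-SVP in the gas phase moves the barrier, counted from the reactant at its lowest located minimum, by 0.7 kcal/mol, which counts as about the same.

The treatment of the low modes is the next choice, and it leads to a barrier of 12.8 kcal/mol in free energy (low modes after Grimme, 1 atm) above the reactant at its lowest located minimum at ωB97M-V/def2-TZVP//B3LYP-D3(BJ)/def2-SVP in the gas phase. Here, going from electronic energy to free energy (low modes after Grimme, 1 atm) at B3LYP-D3(BJ)/def2-SVP in the gas phase moves the barrier, counted from the reactant at its lowest located minimum, by 0.3 kcal/mol, which counts as about the same.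

The standard state remains. On the molar scale the step has a barrier of 13.2 kcal/mol in free energy (harmonic, 1 M) above the reactant at its lowest located minimum at ωB97M-V/def2-TZVP//B3LYP-D3(BJ)/def2-SVP in the gas phase, and with the low modes treated after Grimme it has a barrier of 12.8 kcal/mol in free energy (low modes after Grimme, 1 M) above the reactant at its lowest located minimum at ωB97M-V/def2-TZVP//B3LYP-D3(BJ)/def2-SVP in the gas phase.

The last question returns to the bare electronic energy and exchanges only the method applied to the fixed structures. With the saddle point and the minima on both sides kept as optimised at B3LYP-D3(BJ)/def2-SVP, the barrier in electronic energy above the reactant at its lowest located minimum in the gas phase comes to 13.8 kcal/mol at B3LYP-D3(BJ)/def2-SVP, 12.5 kcal/mol at B3LYP-D3(BJ)/6-31G(d), 13.6 kcal/mol at M06-2X/6-311+G(d,p), 9.8 kcal/mol at PBE0-D3(BJ)/def2-TZVP and 12.5 kcal/mol at ωB97M-V/def2-TZVP. With the same functional and another basis set, in electronic energy in the gas phase, the change from B3LYP-D3(BJ)/def2-SVP to B3LYP-D3(BJ)/6-31G(d)//B3LYP-D3(BJ)/def2-SVP lowers the barrier, counted from the reactant at its lowest located minimum, by 1.3 kcal/mol. The two other functionals come next: in electronic energy in the gas phase, the change from B3LYP-D3(BJ)/def2-SVP to M06-2X/6-311+G(d,p)//B3LYP-D3(BJ)/def2-SVP moves the barrier, counted from the reactant at its lowest located minimum, by 0.2 kcal/mol, which counts as about the same, and in electronic energy in the gas phase, the change from B3LYP-D3(BJ)/def2-SVP to PBE0-D3(BJ)/def2-TZVP//B3LYP-D3(BJ)/def2-SVP lowers the barrier, counted from the reactant at its lowest located minimum, by 4.0 kcal/mol.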